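`C[N-:9][N+:8]#[C:2]c1cccc(C#N)c1.[CH2:1]=[O:6]`

The ring in which the bonds change has five atoms: N9, N8 and C2 from one molecule, C1 and O6 from the other. The reaction as drawn is `C[N-:9][N+:8]#[C:2]c1cccc(C#N)c1.[CH2:1]=[O:6]>>C[N:9]1[N:8]=[C:2](c2cccc(C#N)c2)[O:6][CH2:1]1`. The step drawn here, read from left to right, is a 1,3-dipolar cycloaddition of a nitrile imine to a carbonyl group.

In the partner `C[N-:9][N+:8]#[C:2]c1cccc(C#N)c1`, a methyl group is bonded to N9, which carries the formal negative charge. N8 carries the formal positive charge and is joined to C2 by a triple bond as drawn. C2 bears a benzene ring, and that ring holds a cyano group in the meta position; the cyano group is drawn alike on both sides of the reaction. In the other partner, `[CH2:1]=[O:6]`, C1 is a methylene end, doubly bonded to O6.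

Two bonds form, C2-O6 and N9-C1. Each of them joins one end of the chain N9, N8, C2 to one end of the O6-C1 unit, so a ring closes. The drawn product, `C[N:9]1[CH2:1][O:6][C:2](c2cccc(C#N)c2)=[N:8]1`, has a five-membered ring made up of N9, N8, C2, O6 and C1. O6-C1 drops to a single bond. C2-N8 is drawn as a triple bond on the left and as a double bond on the right, and the formal charges on N9 and N8 are gone from the drawing on the right.

What the structures leave open concerns energies and bond orders along the path. Unless something else is named, barriers are counted from the complex of the two partners and given in electronic energy, in the gas phase, at B3LYP-D3(BJ)/def2-SVP. By bond order is meant the Wiberg bond order in the IAO basis.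

The distances to follow are those of the pairs C2 with O6 and N9 with C1. 3% into the stretch of the path in which the bonds change, the electronic energy at B3LYP-D3(BJ)/def2-SVP in the gas phase stands at 2.0 kcal/mol above the complex of the two partners; C2-O6 is 2.65 Å long (bond order 0.04), N9-C1 is 2.47 Å long (0.12).

Where on this stretch does the transition state lie? 43% of the stretch of the path in which the bonds change lies before the transition state. And how far have the two forming bonds come there, counted in bond order? At the transition state the two forming bonds stand, on average, at 25% of their change in bond order; under 40% counts as early and over 60% as late, so it is early; the per cent of the stretch measures something else, the place on the way. How high is the barrier at this saddle point? The climb comes out as a barrier that comes to 5.6 kcal/mol above the complex of the two partners, in electronic energy at B3LYP-D3(BJ)/def2-SVP in the gas phase, set beside a barrier that comes to 5.4 kcal/mol above the complex of the two partners, in electronic energy at ωB97M-V/def2-TZVP//B3LYP-D3(BJ)/def2-SVP in the gas phase. The path runs in one stage.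

The pairs C2 with O6 and N9 with C1 come back into view beyond the transition state. 74% into the stretch of the path in which the bonds change, the electronic energy at B3LYP-D3(BJ)/def2-SVP in the gas phase stands at 9.9 kcal/mol below the complex of the two partners; C2-O6 is 1.83 Å long (bond order 0.63), N9-C1 is 1.74 Å long (0.76). At 74% of that stretch the path is not yet at its end: the energy there lies 40.9 kcal/mol above the minimum at the product end of the path. The calculation gives a reaction energy that comes to -50.8 kcal/mol between the minima at the two ends of the path, in electronic energy at B3LYP-D3(BJ)/def2-SVP in the gas phase.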